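Bonds to settle in `C1CC1[C:1]#[N+:4][O-:8].COC[CH:5]=[CH2:7]>>COC[C@H:5]1[C:1](C2CC2)=[N:4][O:8][CH2:7]1`: C1-C5 and O8-C7 form, C5-C7 drops to a single bond, and C1-N4 drops to a double bond. Nothing is drawn as breaking outright. Every atom of both partners stays in the product, and no hydrogen changes place.

Left side: the nitrile oxide `[O-:8][N+:4]#[C:1]C1CC1`. Reading along it, a cyclopropyl group sits on C1, C1 is triple-bonded to N4, and N4 is single-bonded to O8. N4 carries a formal plus charge and O8 a formal minus charge. The two ends of this three-atom chain are C1 and O8, and those are the atoms that take on new partners. N4, in the middle, gets no new neighbour.

Right side: the alkene `[CH2:7]=[CH:5]COC`. C5 carries the methoxymethyl group and one hydrogen, and C7 is the bare methylene end. The two carbons of the double bond C5-C7 are the atoms that take up C1 and O8.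

Which end goes with which? The drawing allows two pairings. The product `COC[C@@H:5]1[CH2:7][O:8][N:4]=[C:1]1C1CC1` joins C1 to C5 and O8 to C7, so the carbon with the methoxymethyl group ends up next to the carbon with the cyclopropyl group, and the methylene end ends up on oxygen. The opposite pairing gives a different product and is not the step at hand.

Now read around the product ring: C1, N4, O8, C7, C5, and back to C1. That makes five ring atoms, an isoxazoline, and the formal charges on N4 and O8 are gone. C5 now bears four different groups (hydrogen, the methoxymethyl group, C1 and C7), so the step creates a stereocentre, drawn with one configuration. The cyclopropyl ring and the ether oxygen are unchanged as drawn.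

In the calculated saddle point the reacting atoms form a ring of five atoms, with C1-C5 and O8-C7 made in the same step. How high is that saddle point?

Each number in a solvent rests on single points at the gas-phase geometries, in electronic energy at B3LYP-D3(BJ)/def2-SVP, and is set against the gas phase; the barrier is counted from the complex of the two partners; up to 0.5 kcal/mol counts as about the same. For this step the calculation gives a barrier of 17.4 kcal/mol in the gas phase. Acetonitrile raises the barrier by 0.6 kcal/mol in the conductor-like model and raises it by 0.5 kcal/mol in SMD: the second counts as about the same as in the gas phase. Toluene raises the barrier by 0.3 kcal/mol in the conductor-like model and raises it by 0.5 kcal/mol in SMD: both count as about the same as in the gas phase. Between the two solvents in the conductor-like model the barrier differs by 0.3 kcal/mol, which counts as about the same. By charge is meant the IAO charge. The labelled atoms are C1, N4 and O8 of the nitrile oxide and C5 and C7 of the alkene, and at them C1-C5 and O8-C7 form, C5-C7 drops to a single bond and C1-N4 drops to a double bond. Signs aside, the labelled atoms bear 0.16 e less charge at the transition state than at the reactant end of the path. Of every 100 steps computed alike whose labelled atoms bear over 0.10 e less charge, signs aside, at the transition state, acetonitrile in the conductor-like model lowers the barrier in 31, leaves it about the same in 35 and raises it in 34: this step is one of the 34 with the higher barrier; in SMD acetonitrile leaves this step's barrier about the same.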